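For `COC(=O)[C:6]#[N+:2][N-:1]C.CC[N:8]=[C:5]=[S:4]>>CC/[N:8]=[c:5]1/[n:1](C)[n:2][c:6](C(=O)OC)[s:4]1`, the bonds to be made are C6-S4 and N1-C5, and neither structure shows a bond that has to break outright. S4-C5 drops to a single bond and C6-N2 to a double bond in the same step.

The step drawn here, read from left to right, is a 1,3-dipolar cycloaddition of a nitrile imine to an isothiocyanate.

Partner A is `C[N-:1][N+:2]#[C:6]C(=O)OC`, which bears N1, N2 and C6, and partner B is `CC[N:8]=[C:5]=[S:4]`, which bears S4, C5 and N8. In partner A, C6 carries the ester group and stands at the end of a triple bond to N2, and N2, with the formal positive charge, is joined to N1, which carries the methyl group and the formal negative charge. In partner B, C5 stands between S4 and N8, double-bonded to each, and N8 bears the ethyl group. C6 has to meet S4 and N1 has to meet C5, with the ester group and the methyl group on the reacting atoms themselves. The product is drawn with a five-membered ring, and the nitrogen with the ethyl group stays outside that ring.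

Several things are open. How long are the new contacts at the saddle point, and how far has each bond come? Does charge pass between the partners, and in which direction? What does it cost to bend each partner into shape, and what does their contact return? How high is the climb, and where does the step end?

The optimised saddle point has a single imaginary frequency of 249i cm-1 and lengths of 2.61 Å for C6-S4 and 2.27 Å for N1-C5 at the transition state. For comparison, the path ends with C6-S4 measuring 1.77 Å at the product end of the path and N1-C5 measuring 1.40 Å.

To say how far a bond has come, a scale is needed: charges are IAO charges and bond orders are Wiberg bond orders in the IAO basis, at B3LYP-D3(BJ)/def2-SVP. On that scale, the bond order of C6-S4 at the transition state, 0.22, and that of N1-C5, 0.22, are about the same. C6-S4 has made 21% of its change in bond order at the transition state, and N1-C5 has made 20% of its change in bond order. The calculation assigns the pair a synchronicity of 0.97 at the transition state. Of the bonds already present in the partners, the transition state has S4-C5 with a bond order of 1.62 at the transition state, N2-N1 with a bond order of 1.51 and C6-N2 with a bond order of 2.01. The path runs in one stage, and this is an early transition state.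

As for the direction of charge, partner A has given up 0.07 e of charge at the transition state, and partner B has taken up 0.07 e of charge at the transition state.

The energies come next: here the level is ωB97M-V/def2-TZVP//B3LYP-D3(BJ)/def2-SVP in the gas phase, energies are told in free energy (low modes after Grimme, 1 M) and a barrier is measured from the separated molecules, save where something else is named. Bending each partner into its saddle-point shape has a price, and the electronic distortion energy of partner A at B3LYP-D3(BJ)/def2-SVP in the gas phase, 11.6 kcal/mol, is larger than that of partner B, 8.9 kcal/mol. The contact between the bent partners brings an electronic interaction energy of -12.3 kcal/mol between the two distorted partners at the transition state at B3LYP-D3(BJ)/def2-SVP in the gas phase.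

For the climb itself, one set of structures, the saddle point and the minima on both sides as optimised at B3LYP-D3(BJ)/def2-SVP, gives a barrier in free energy (low modes after Grimme, 1 M) above the separated molecules in the gas phase of 20.2 kcal/mol at B3LYP-D3(BJ)/def2-SVP, 23.2 kcal/mol at B3LYP-D3(BJ)/def2-TZVP, 23.0 kcal/mol at PBE0-D3(BJ)/def2-TZVP, 26.1 kcal/mol at ωB97X-D/6-311+G(d,p) and 24.6 kcal/mol at ωB97M-V/def2-TZVP. A surrounding continuum enters as well: going from the gas phase to the SMD (solvation model based on density) continuum model of toluene at B3LYP-D3(BJ)/def2-SVP, in electronic energy, raises the barrier, counted from the separated molecules, by 1.6 kcal/mol, and going from the gas phase to the SMD (solvation model based on density) continuum model of acetonitrile at B3LYP-D3(BJ)/def2-SVP, in electronic energy, raises the barrier, counted from the separated molecules, by 2.6 kcal/mol.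

The step ends with a reaction energy of -49.0 kcal/mol at ωB97M-V/def2-TZVP//B3LYP-D3(BJ)/def2-SVP in the gas phase, in free energy (low modes after Grimme, 1 M), between the separate, relaxed molecules of the two sides.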